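`C[C:2]1(C)[CH2:3][C:4](=O)[N:7]1c1ccccc1F`

C3-C4 and C2-N7 are the bonds that have to break in `C[C:2]1(C)[CH2:3][C:4](=O)[N:7]1c1ccccc1F>>C[C:2](C)=[CH2:3].O=[C:4]=[N:7]c1ccccc1F`, and C3-C2 and N7-C4 each rise to a double bond.

The step drawn here, read from left to right, is a [2+2] cycloreversion of a beta-lactam to an alkene and an isocyanate.

What is the reactant? The beta-lactam `C[C:2]1(C)[CH2:3][C:4](=O)[N:7]1c1ccccc1F` is a four-membered ring closed by C2, C3, C4 and N7.

What sits at each ring atom? C2 carries two methyl groups and C3 carries two hydrogens. C4 is the carbonyl carbon, with its oxygen drawn double-bonded outside the ring. N7 is the amide nitrogen, and it bears an ortho-fluorophenyl group.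

Where in the ring do the two breaking bonds lie? They stand opposite each other, so the ring parts into C2 with C3 on one side and C4 with N7 on the other.

What is new in the products? The alkene `[CH2:3]=[C:2](C)C` has a double bond between C2 and C3. In the isocyanate `O=[C:4]=[N:7]c1ccccc1F`, C4 bears two double bonds, one to oxygen and one to N7.

Gas phase, electronic energies, barriers from the reactant at its lowest located minimum; the geometries come from B3LYP-D3(BJ)/def2-SVP.

This step's barrier is 46.1 kcal/mol at B3LYP-D3(BJ)/def2-SVP and 40.7 kcal/mol at B3LYP-D3(BJ)/def2-TZVP: it moves by -5.4 kcal/mol.

For that change the class's median is -4.9 kcal/mol over 46 steps computed alike; eight of ten lie between -5.3 kcal/mol and -4.2 kcal/mol; this step lies under the lower end of that span.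

The class's median added to the barrier at B3LYP-D3(BJ)/def2-SVP estimates the barrier at B3LYP-D3(BJ)/def2-TZVP for a next step computed alike, 0.7 kcal/mol being the allowance: no fewer than eight of ten counted steps lay within the allowance.

This step's own two misses: 5.4 kcal/mol with nothing added, 0.5 kcal/mol with the median added (41.2 kcal/mol against 40.7 kcal/mol); the second is within the allowance; the allowance is the longer of the span's two sides from the median, so a step beyond the end nearer the median can still lie within the allowance.

This step is not among the 46 steps counted.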